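`C[Se@@:5](=[O:1])[CH2:8]/[CH:7]=[CH:9]/c1ccco1`

I start with the ring in which the bonds change: five reacting atoms, Se5, O1, C9, C7 and C8, in `C[Se@@:5](=[O:1])[CH2:8]/[CH:7]=[CH:9]/c1ccco1>>C[Se:5][O:1][C@H:9](c1ccco1)[CH:7]=[CH2:8]`. I read the drawing. O1 is bonded to Se5 in the reactant. C8 carries Se5 at one end of the allyl chain, and C9 carries the furan ring at the other end. C9-O1 forms. C8-Se5 breaks. C7-C8 rises to a double bond. C9-C7 drops to a single bond. Se5-O1 drops to a single bond.

The step drawn here, read from left to right, is a [2,3]-sigmatropic rearrangement of an allylic sulfoxide or selenoxide (the Mislow-Evans type).

Now the open questions. How high is the saddle point above the reactant? Which number do I call the barrier, when one saddle point can be quoted in several kinds of energy? How far does each term move it? I settle the convention now. Energies are given in electronic energy at ωB97M-V/def2-TZVP//B3LYP-D3(BJ)/def2-SVP in the gas phase, unless something else is named, and a barrier is counted from the reactant at its lowest located minimum.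

I begin with the bare electronic energy. The calculation gives a 19.3 kcal/mol barrier in electronic energy above the reactant at its lowest located minimum at ωB97M-V/def2-TZVP//B3LYP-D3(BJ)/def2-SVP in the gas phase. That is my anchor, and I go on one term at a time.

Zero-point energy is the vibrational energy a molecule keeps even in its lowest vibrational state. With that term in place, I write down an 18.5 kcal/mol barrier in electronic energy with zero-point energy above the reactant at its lowest located minimum at ωB97M-V/def2-TZVP//B3LYP-D3(BJ)/def2-SVP in the gas phase. I also note that going from electronic energy to electronic energy with zero-point energy at B3LYP-D3(BJ)/def2-SVP in the gas phase moves the barrier, counted from the reactant at its lowest located minimum, by 0.8 kcal/mol, which counts as about the same.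

Enthalpy is my next stop. Here I have an 18.3 kcal/mol barrier in enthalpy above the reactant at its lowest located minimum at ωB97M-V/def2-TZVP//B3LYP-D3(BJ)/def2-SVP in the gas phase.

Now free energy. I write down an 18.9 kcal/mol barrier in free energy (harmonic, 1 atm) above the reactant at its lowest located minimum at ωB97M-V/def2-TZVP//B3LYP-D3(BJ)/def2-SVP in the gas phase. I also note that going from electronic energy to free energy (harmonic, 1 atm) at B3LYP-D3(BJ)/def2-SVP in the gas phase moves the barrier, counted from the reactant at its lowest located minimum, by 0.4 kcal/mol, which counts as about the same.

Next I change the treatment of the low modes. That step gives an 18.8 kcal/mol barrier in free energy (low modes after Grimme, 1 atm) above the reactant at its lowest located minimum at ωB97M-V/def2-TZVP//B3LYP-D3(BJ)/def2-SVP in the gas phase.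

Last comes the standard state, and I take it for both treatments. The harmonic case stands at an 18.9 kcal/mol barrier in free energy (harmonic, 1 M) above the reactant at its lowest located minimum at ωB97M-V/def2-TZVP//B3LYP-D3(BJ)/def2-SVP in the gas phase. The case with low modes after Grimme stands at an 18.8 kcal/mol barrier in free energy (low modes after Grimme, 1 M) above the reactant at its lowest located minimum at ωB97M-V/def2-TZVP//B3LYP-D3(BJ)/def2-SVP in the gas phase.

I leave the barrier there and go to where the step leads. The step closes on a reaction energy in electronic energy between the minima at the two ends of the path at B3LYP-D3(BJ)/def2-SVP in the gas phase that comes to -12.6 kcal/mol. I also write down a reaction energy in electronic energy between the minima at the two ends of the path at ωB97M-V/def2-TZVP//B3LYP-D3(BJ)/def2-SVP in the gas phase that comes to -11.8 kcal/mol.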